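Which bonds have to be made and broken in `C[C:6]#[N+:7][CH2-:9].C[C:1](C1CC1)=[CH2:8]>>C[C:6]1=[N:7][CH2:9][CH2:8][C@:1]1(C)C1CC1`, and how high is the barrier of this step?

The step drawn here, read from left to right, is a 1,3-dipolar cycloaddition of a nitrile ylide to an alkene. Two bonds have to be made, C6-C1 and C9-C8, and no bond breaks outright. The nitrile ylide `[CH2-:9][N+:7]#[C:6]C` is a chain of three heavy atoms, C9, N7 and C6. C9 is a methylene end with a formal negative charge, N7 has a formal positive charge and a triple bond to C6, and C6 bears a methyl group. The alkene `[CH2:8]=[C:1](C)C1CC1` has its double bond between C1 and C8. C8 is a methylene end with two hydrogens, and C1 bears a methyl group and a cyclopropyl group, whose three carbons form a ring of their own. C6-C1 joins the methyl-bearing end of the ylide to the substituted carbon of the alkene, and C9-C8 joins the two methylene ends. C1-C8 drops to a single bond, and the triple bond at N7 becomes a double bond. The product `C[C:6]1=[N:7][CH2:9][CH2:8][C@:1]1(C)C1CC1` holds a new five-membered ring, and both formal charges are gone. C1 now has four carbon neighbours and is drawn as a stereocentre.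

In this class two molecules meet at the saddle point; its barriers here are measured from the separated molecules, at B3LYP-D3(BJ)/def2-SVP, on that level's own geometries and harmonic frequencies, each gas ideal at 1 atm, 298.15 K. The Gibbs free energy of activation is the electronic barrier plus the changes in zero-point energy and thermal enthalpy, plus the entropy term, which is minus the temperature times the change in entropy. The electronic barrier of this step, 5.3 kcal/mol, becomes 18.2 kcal/mol in free energy: the correction amounts to +12.9 kcal/mol. At the saddle point the two partners travel and tumble as one body; the free motion that is lost shows in the entropy term, +12.4 kcal/mol by itself. Counted over 111 of the class's steps, the correction has a median of +13.1 kcal/mol; the middle four fifths reach from +12.6 kcal/mol to +13.8 kcal/mol; the step told here lies inside that range. For a further step of the class: its electronic barrier plus 13.1 kcal/mol, margin 0.7 kcal/mol: enough in at least four of five counted steps. Applied here the rule yields 18.4 kcal/mol, the calculation 18.2 kcal/mol; that leaves 0.2 kcal/mol, which is inside the margin.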